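Trust nothing yet; read the drawing. At the reactant end of the path stand two molecules, `O=C(c1nccnn1)C(F)(F)F` and `C#CCC(=O)OCC`. The step as labelled is `O=C(C(F)(F)F)[c:4]1nc[cH:9][n:7][n:6]1.CCOC(=O)C[C:2]#[CH:5]>>CCOC(=O)C[c:2]1[cH:9]cn[c:4](C(=O)C(F)(F)F)[cH:5]1.[N:7]#[N:6]`. The ring molecule has six members, three of them nitrogen. C4 carries the carbonyl carbon of the ketone with its trifluoromethyl group; it is bonded to N6, N6 to N7, and N7 to C9. C9 carries a hydrogen, and between C9 and C4 the ring runs through one further carbon and one further nitrogen. The alkyne is terminal: C5 bears a hydrogen, and C2 bears the methylene group of the ethyl ester. Read across the arrow: C4-C5 and C9-C2 form, C4-N6 and N7-C9 break, and N6 and N7 leave as dinitrogen. Nothing in the drawing says when any of these four bonds moves; only the calculation can say that.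

The step drawn here, read from left to right, is a Diels-Alder reaction of a triazine or pyridazine with an alkyne in which dinitrogen leaves in the same kinetic step. From the saddle point the path followed at this level leads down to the aromatic ring and dinitrogen and passes the bicyclic adduct's geometry without stopping at a minimum.

Now the terms of the account. Unless something else is named, an energy here is an electronic energy at B3LYP-D3(BJ)/def2-SVP in the gas phase and a barrier is counted from the complex of the two partners. Likewise, the bond orders are of Wiberg's kind, in the IAO basis and the charges are IAO charges.

Take the atom pairs C4, C5 and C9, C2, and beside them C4-N6 and N7-C9. 2% into the stretch of the path in which the bonds change, the electronic energy at B3LYP-D3(BJ)/def2-SVP in the gas phase stands at 16.2 kcal/mol above the complex of the two partners; C4-C5 is 2.47 Å long (bond order 0.09), C9-C2 is 2.57 Å long (0.08), C4-N6 is 1.35 Å long (1.35), N7-C9 is 1.34 Å long (1.42).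

Where does the transition state lie? 20% of the stretch of the path in which the bonds change lies before the transition state. How high does the saddle point stand? The calculation gives the saddle point a barrier of 25.2 kcal/mol at B3LYP-D3(BJ)/def2-SVP in the gas phase, in electronic energy, above the complex of the two partners, and beside it stands a barrier of 26.9 kcal/mol at ωB97M-V/def2-TZVP//B3LYP-D3(BJ)/def2-SVP in the gas phase, in electronic energy, above the complex of the two partners. How far have the four drawn bonds come there? The four forming and breaking bonds have made 21% of their change in bond order at the transition state, on average: by that measure (under 40% early, over 60% late) it is early; where it lies on the way, in per cent of the stretch, is another measure.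

Do the two new bonds, C4-C5 and C9-C2, move as a pair? Along the path C4-C5 and C9-C2 change together. And at the saddle point, is either of them further along? At the transition state, C4-C5 and C9-C2 are about equally far along. At C4, which changes sooner, the bond to C5 or the bond to N6? Along the path C4-C5 changes before C4-N6. At C9, which changes sooner, the bond to C2 or the bond to N7? Along the path N7-C9 lags behind C9-C2. By what point has each bond gone halfway? C4-C5 has made half of its change by 34% of the stretch of the path in which the bonds change, and C9-C2 has made half of its change by 36% of that stretch. C4-N6 has made half of its change by 62% of that stretch, and N7-C9 has made half of its change by 66% of that stretch. The path runs in two stages through a single transition state, with no minimum between them.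

Now C4-C5 and C9-C2 once more, with C4-N6 and N7-C9. 99% into the stretch of the path in which the bonds change, the electronic energy at B3LYP-D3(BJ)/def2-SVP in the gas phase stands at 66.2 kcal/mol below the complex of the two partners; C4-C5 is 1.42 Å long (bond order 1.31), C9-C2 is 1.41 Å long (1.32), C4-N6 is 2.30 Å long (0.09), N7-C9 is 2.25 Å long (0.11). The path goes on beyond the point at 99% of that stretch: the energy there is still 35.1 kcal/mol above the minimum at the product end of the path. The calculation gives a reaction energy of -101.3 kcal/mol at B3LYP-D3(BJ)/def2-SVP in the gas phase, in electronic energy, between the minima at the two ends of the path.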